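A student asks: how high is the barrier of this step, and how far does the number differ from one level of theory to another?

Start with the bonds, in the step `C[C:1](C)=[CH:10]F.Clc1ccc([C:4](=[O:6])[O:2][OH:8])cc1>>C[C:1]1(C)[C@H:10](F)[O:8]1.Clc1ccc([C:4]([OH:6])=[O:2])cc1`: three have to form, C1-O8, C10-O8 and H8-O6, and two have to break, O8-H8 and O8-O2. Now read the structures. C1 and C10 are the two carbons of the double bond; C1 bears two methyl groups, and C10 bears fluorine and one hydrogen. O8 is the outer oxygen of the peroxy group and carries H8, O2 is the inner oxygen on C4, and O6 is the carbonyl oxygen on C4. O8 leaves O2 and joins both alkene carbons, so C1, C10 and O8 make up the three-membered ring of the product. H8 passes from O8 to O6. In the drawn acid, O2-C4 rises to a double bond and C4-O6 drops to a single bond, while C1-C10 drops to a single bond in the ring.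

The step drawn here, read from left to right, is an epoxidation of an alkene by a peracid (the Prilezhaev reaction).

The saddle point and the minima on both sides of it were optimised at B3LYP-D3(BJ)/def2-SVP, and every other level named below is a single point on those geometries. Three questions are open. How high is the saddle point above the separated molecules at the level of the geometry? What reaction energy belongs to the step? How far do these numbers differ at the other levels?

What follows is electronic energy at B3LYP-D3(BJ)/def2-SVP in the gas phase wherever nothing else is named, with each barrier counted from the separated molecules. For the saddle point, the calculation gives a barrier of 9.4 kcal/mol at B3LYP-D3(BJ)/def2-SVP in the gas phase, in electronic energy, above the separated molecules. The step as a whole comes to a -56.3 kcal/mol reaction energy at B3LYP-D3(BJ)/def2-SVP in the gas phase, in electronic energy, between the separate, relaxed molecules of the two sides.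

Turn to the single points, taking one functional after another. The first of them assigns the saddle point a barrier of 22.1 kcal/mol at M06-2X/6-311+G(d,p)//B3LYP-D3(BJ)/def2-SVP in the gas phase, in electronic energy, above the separated molecules. For the whole step it yields a -62.3 kcal/mol reaction energy at M06-2X/6-311+G(d,p)//B3LYP-D3(BJ)/def2-SVP in the gas phase, in electronic energy, between the separate, relaxed molecules of the two sides. Set against B3LYP-D3(BJ)/def2-SVP, M06-2X/6-311+G(d,p)//B3LYP-D3(BJ)/def2-SVP raises the barrier, counted from the separated molecules, by 12.7 kcal/mol, both in electronic energy in the gas phase.

The next functional comes with two basis sets, one after the other. With the first basis set, the saddle point has a barrier of 18.8 kcal/mol at ωB97X-D/def2-SVP//B3LYP-D3(BJ)/def2-SVP in the gas phase, in electronic energy, above the separated molecules. The whole step stands at a -62.4 kcal/mol reaction energy at ωB97X-D/def2-SVP//B3LYP-D3(BJ)/def2-SVP in the gas phase, in electronic energy, between the separate, relaxed molecules of the two sides. Set against B3LYP-D3(BJ)/def2-SVP, ωB97X-D/def2-SVP//B3LYP-D3(BJ)/def2-SVP raises the barrier, counted from the separated molecules, by 9.4 kcal/mol, both in electronic energy in the gas phase.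

That leaves the second basis set. Here the saddle point has a barrier of 20.1 kcal/mol at ωB97X-D/def2-TZVP//B3LYP-D3(BJ)/def2-SVP in the gas phase, in electronic energy, above the separated molecules. The whole step comes to a -58.8 kcal/mol reaction energy at ωB97X-D/def2-TZVP//B3LYP-D3(BJ)/def2-SVP in the gas phase, in electronic energy, between the separate, relaxed molecules of the two sides. Set against B3LYP-D3(BJ)/def2-SVP, ωB97X-D/def2-TZVP//B3LYP-D3(BJ)/def2-SVP raises the barrier, counted from the separated molecules, by 10.7 kcal/mol, both in electronic energy in the gas phase.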